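`C[c:11]1[n:2][n:4][cH:5][n:9][n:10]1.CC(C)(C)[C:1]#[CH:3]>>CC(C)(C)[C:1]1=[CH:3][C@@:11]2(C)[N:2]=[N:4][C@@H:5]1[N:9]=[N:10]2`

`C[c:11]1[n:2][n:4][cH:5][n:9][n:10]1.C[Si](C)(C)[C:1]#[CH:3]>>C[Si](C)(C)[C:1]1=[CH:3][C@:11]2(C)[N:2]=[N:4][C@H:5]1[N:9]=[N:10]2`

The two reactions drawn here belong to one class: read from left to right, each is a Diels-Alder reaction of an azine with an alkyne.

The single change between the two structures is the group on C1: the tert-butyl member carries a tert-butyl group there, the trimethylsilyl member a trimethylsilyl group. This group is bonded directly to C1, an atom that gains a bond in the reaction. In the tert-butyl member a quaternary carbon joins it to C1, in the trimethylsilyl member a silicon atom, and each of these two atoms bears three methyl groups. C1 is one end of a terminal alkyne; C3, the other end, carries hydrogen. The partner in both members is the same methyl-substituted tetrazine, a six-membered ring of C11, N2, N4, C5, N9 and N10, with the methyl group on C11 and hydrogen on C5. In both reactions two bonds form, C11-C3 and C5-C1, and no bond breaks as drawn. C3-C1 goes from a triple to a double bond. The ring bonds C11-N2, C11-N10, N4-C5 and N9-C5 drop to single bonds, while N2-N4 and N10-N9 rise to double bonds. Each product is a bicycle with bridgeheads C11 and C5, linked by three two-atom bridges: C3-C1, N2-N4 and N10-N9.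

At 1.0 kcal/mol or less a gap counts as too close to call; no structure is optimised anew for either level: the geometries are those of B3LYP-D3(BJ)/def2-SVP; all barriers here are electronic energies in the gas phase; the zero of both barriers is the separated molecules. The barriers at B3LYP/def2-SVP are 23.6 kcal/mol for the tert-butyl member and 21.5 kcal/mol for the trimethylsilyl member; the gap is 2.1 kcal/mol, and the lower barrier is the trimethylsilyl member's. At B3LYP-D3(BJ)/def2-SVP the calculation gives 13.6 kcal/mol for the tert-butyl member and 11.3 kcal/mol for the trimethylsilyl member, a gap of 2.3 kcal/mol with the trimethylsilyl member as the lower. The barriers move by -10.0 kcal/mol for the tert-butyl member and by -10.2 kcal/mol for the trimethylsilyl member between B3LYP/def2-SVP and B3LYP-D3(BJ)/def2-SVP; taken as the trimethylsilyl member's barrier less the tert-butyl member's, the gap is -2.1 kcal/mol at B3LYP/def2-SVP and -2.3 kcal/mol at B3LYP-D3(BJ)/def2-SVP, a move of 0.2 kcal/mol. Taking the counted pairs of the class together, 50 pairs of 50 reactions, the median size of a barrier's move is 8.0 kcal/mol, that of a gap's move 0.9 kcal/mol; 1.2 kcal/mol or less is the move of eight gaps in ten; the order that is called at B3LYP/def2-SVP, in 28 pairs, stands at B3LYP-D3(BJ)/def2-SVP in 15, is turned round in none and is too close to call in 13; this pair is one of those counted. For a further pair of this class, take the gap at B3LYP/def2-SVP as the estimate of the gap at B3LYP-D3(BJ)/def2-SVP, usually to within 1.2 kcal/mol; a barrier by itself moves by 8.0 kcal/mol in the median, at least twice as far as a gap (0.9 kcal/mol); what is counted is what the change of level does to a pair's gap, not the error of either level. Here the gap moves by 0.2 kcal/mol, which is within the allowance of 1.2 kcal/mol; and the order stands: the lower barrier is the trimethylsilyl member's at B3LYP/def2-SVP and at B3LYP-D3(BJ)/def2-SVP.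

How often such an estimate holds was counted on some computed cases of the class; for further cases it may hold less often.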